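What bonds change in the step `CC[CH2:9][C:7](=O)[NH2:2]>>CC[CH3:9].O=[C:7]=[NH:2]`, and what barrier does it carry?

The bonds change in a ring of four reacting atoms at the saddle point: C9, C7, N2 and H2, with H2 standing between N2 and C9. A class here gathers steps in which the same bonds change; in this step a carbon-hydrogen bond forms, a carbon-carbon bond breaks, a hydrogen-nitrogen bond breaks and a carbon-nitrogen single bond becomes a double bond; its fellow members are steps that start from one molecule, from two public data sets, recomputed here. Membership goes by the changing bonds and by which of them share an atom, not by what else the molecule bears; the largest member has 9 non-hydrogen atoms.

The reactant, `CC[CH2:9][C:7]([NH2:2])=O`, is butanamide, a primary amide with an unbranched chain of four carbons. Its carbonyl carbon C7 bears a double-bonded oxygen, the nitrogen N2 and the methylene carbon C9. N2 bears two hydrogens, and H2 is one of them. C9 bears two hydrogens and an ethyl group. The drawing shows no formal charge on any atom.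

One molecule gives two. The N2-H2 bond breaks and the C9-H2 bond forms, and H2 changes partner from nitrogen to carbon. The C9-C7 bond breaks, and the propyl fragment, C9 with its ethyl group, parts from C7. The C7-N2 bond rises to a double bond. The new molecules are propane, `CC[CH3:9]`, where C9 is now a methyl end bearing three hydrogens, and isocyanic acid, `[NH:2]=[C:7]=O`, where C7 bears two double bonds, one to oxygen and one to N2, and N2 bears a single hydrogen.

In this class one molecule passes through the saddle point; level, geometries and harmonic frequencies: B3LYP-D3(BJ)/def2-SVP; an ideal gas, 298.15 K, 1 atm; barriers count from the minimum at the reactant end of the path. To reach a free energy of activation the electronic barrier is corrected for zero-point energy, for thermal enthalpy and, through minus the temperature times its change, for entropy. For this step the calculation gives 82.6 kcal/mol in electronic energy and 78.0 kcal/mol in free energy: its correction is -4.6 kcal/mol. -5.2 kcal/mol is the median correction over 163 of the class's steps, and -7.4 kcal/mol to -3.5 kcal/mol holds four in five of them; the step told here lies inside that range. The rule to carry over: electronic barrier less 5.2 kcal/mol gives the barrier in free energy, within 2.2 kcal/mol for at least four in five counted steps. What the median correction gives here, 77.4 kcal/mol, misses the computed 78.0 kcal/mol by 0.6 kcal/mol: inside the margin.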